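The ring of atoms in which the bonds change is the ring of five reacting atoms at the saddle point, and each of them carries a label in the reaction as drawn: `N#C[C:3]#[N+:2][O-:7].COC(=O)[C:9](Cl)=[CH2:6]>>COC(=O)[C@:9]1(Cl)[O:7][N:2]=[C:3](C#N)[CH2:6]1`. As drawn, from left to right, this step is a 1,3-dipolar cycloaddition of a nitrile oxide to an alkene.

The nitrile oxide, `N#C[C:3]#[N+:2][O-:7]`, contributes three of these atoms, the unbranched chain C3, N2 and O7. C3 bears a cyano group and is joined to N2 by a triple bond; N2 carries a formal positive charge and O7 a formal negative charge. The alkene, `COC(=O)[C:9](Cl)=[CH2:6]`, contributes the other two atoms, C6 and C9, joined by a double bond. C6 is a methylene end with two hydrogens and no other substituent. C9 bears a chlorine atom and a methyl ester group, attached through the carbonyl carbon of the ester, and both substituents of the alkene therefore stand on the one carbon.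

Two bonds form: C3-C6 joins the cyano-bearing carbon of the nitrile oxide to the methylene end, and O7-C9 joins the oxygen to the carbon that bears the chlorine. C3-N2 drops to a double bond, and C6-C9 drops to a single bond. N2-O7 is drawn as a single bond in the nitrile oxide and in the product. The bonds to the chlorine atom, the ester group and the cyano group are drawn unchanged.

The product, `COC(=O)[C@@:9]1(Cl)[CH2:6][C:3](C#N)=[N:2][O:7]1`, is uncharged as drawn and holds a new five-membered ring of O7, N2, C3, C6 and C9. C9 now bears four different substituents, and the drawing assigns it one configuration.

Both barriers count from the separated molecules, at B3LYP-D3(BJ)/def2-SVP, with geometries and harmonic frequencies of that level, as ideal gases at 298.15 K and 1 atm each; in this class two molecules meet at the saddle point. Added here are the changes in zero-point energy and thermal enthalpy and the entropy term, which is minus the temperature times the change in entropy. The barrier goes from 7.8 kcal/mol in electronic energy to 18.7 kcal/mol in free energy: by +10.9 kcal/mol. The entropy term alone comes to +11.2 kcal/mol: at the saddle point two molecules move as one unit, and free motion has turned into vibration. 1,460 reactions counted for the class: a median correction of +13.2 kcal/mol, four in five between +11.6 kcal/mol and +14.5 kcal/mol; here it lies under that range. A margin of 1.6 kcal/mol around the electronic barrier plus 13.2 kcal/mol took in at least four in five of these reactions: keep it for a further reaction. This reaction's own sum, 21.0 kcal/mol, misses the computed 18.7 kcal/mol by 2.3 kcal/mol: outside the margin.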